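`O=C[C:5]([CH:6]=[CH2:9])=[CH2:8].C1CC1[CH:4]=[S:7]>>O=C[C:5]1=[CH:6][CH2:9][S:7][C@H:4](C2CC2)[CH2:8]1`

`O=C[C:5]([CH:6]=[CH2:9])=[CH2:8].c1ccc([CH:4]=[S:7])cc1>>O=C[C:5]1=[CH:6][CH2:9][S:7][C@H:4](c2ccccc2)[CH2:8]1`

Read from left to right, both reactions drawn here are of one class: each is a hetero-Diels-Alder reaction of a diene with a thiocarbonyl compound.

The two structures differ at a single place, the group on C4: a three-membered carbon ring in the cyclopropyl member, a benzene ring in the phenyl member. Everything else in the drawings is shared. The diene is a four-carbon chain running C8, C5, C6, C9, with double bonds at C8-C5 and C6-C9 and a formyl group on C5. Its partner is a thioaldehyde, in which C4 carries one hydrogen and the varied group and is doubly bonded to S7. In both members two bonds form, C8-C4 and C9-S7, and no pair of bonded atoms comes apart. C4-S7, C8-C5 and C6-C9 each drop to a single bond, and C5-C6 rises to a double bond. The varied group stands on a reacting atom: C4 is one end of the new bond C8-C4. Each product is a six-membered ring of C5, C6, C9, S7, C4 and C8, with one sulfur atom and a ring double bond at C5-C6. The formyl group stays on C5, and C4, the ring carbon between S7 and C8, bears the cyclopropyl or phenyl group.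

Gaps of 1.0 kcal/mol or less are left uncalled; all barriers here are electronic energies in the gas phase; both levels use one set of geometries, optimised at B3LYP-D3(BJ)/def2-SVP; a barrier means, for both members, the height above the separated molecules.

At M06-2X/def2-TZVP, the cyclopropyl member has a barrier of 7.6 kcal/mol and the phenyl member one of 6.0 kcal/mol: the two lie 1.6 kcal/mol apart, and the phenyl member has the lower barrier.

The cyclopropyl member comes to a barrier of 8.4 kcal/mol at ωB97M-V/def2-TZVP, the phenyl member to one of 6.8 kcal/mol; the phenyl member's is the lower by 1.6 kcal/mol.

The change from M06-2X/def2-TZVP to ωB97M-V/def2-TZVP moves the cyclopropyl member's barrier by +0.8 kcal/mol and the phenyl member's by +0.8 kcal/mol; the gap, the phenyl member's barrier less the cyclopropyl member's, stays at -1.6 kcal/mol: unchanged to the tenth.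

Across 99 counted pairs of 135 reactions in this class, 0.7 kcal/mol is the median size of a barrier's move and 0.2 kcal/mol that of a gap's; eight of ten gaps move by 0.3 kcal/mol or less; of the 68 pairs whose gap is called at M06-2X/def2-TZVP, the order at ωB97M-V/def2-TZVP is the same in 63, the reverse in none and too close to call in 5; this pair is one of those counted.

When a further pair of the class is taken up, take the gap at M06-2X/def2-TZVP as the estimate of the gap at ωB97M-V/def2-TZVP, usually to within 0.3 kcal/mol; the barriers themselves move at least twice as far: 0.7 kcal/mol in the median against 0.2 kcal/mol; the 0.3 kcal/mol comes from the spread of the gaps' moves and says nothing of the error of either level.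

Worked on this pair: a move of 0.0 kcal/mol, within the allowance of 0.3 kcal/mol; the pair's order holds: the phenyl member has the lower barrier at M06-2X/def2-TZVP and at ωB97M-V/def2-TZVP.

How often such an estimate holds was counted on some computed cases of the class; for further cases it may hold less often.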